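Notes to self, for when I come back to thermal corrections.

First reaction: `O=[c:14]1[o:11][n:8][n:2][nH:1]1>>[N-:8]=[N+:2]=[NH:1].O=[C:14]=[O:11]`. Second reaction: `C=C[C:13]12[N:10]=[C:5](O)[C:9]1(N)[NH:3]2>>C=C[c:13]1[n:10][c:5](O)[c:9](N)[nH:3]1`. Do two barriers keep their order and their distance from each other on the way from electronic energy to free energy?

Start with the first reaction. The reactant `O=[c:14]1[o:11][n:8][n:2][nH:1]1` is one five-membered ring and nothing else apart from two atoms hanging off it. Going round the ring: C14, O11, N8, N2, N1, and back to C14. That makes one carbon, one oxygen and three nitrogens in a row. C14 carries the carbonyl oxygen outside the ring, which has no label. N1 carries the molecule's one hydrogen. Two bonds break: C14-N1 and N8-O11. These two cuts divide the ring into a fragment with two ring atoms, C14 and O11, and a fragment with three, N8, N2 and N1. C14-O11 rises to a double bond, and with the carbonyl oxygen already on C14 the result is carbon dioxide, `O=[C:14]=[O:11]`. The nitrogen chain leaves as hydrazoic acid, `[N-:8]=[N+:2]=[NH:1]`, drawn with a negative charge on N8, a positive charge on N2 and the hydrogen still on N1. Along that chain N2-N8 gains double-bond character, and N1-N2 gains double-bond character. No bond forms in the drawing. At the saddle point the reacting atoms form a ring of five atoms.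

Now the second reaction. The reactant `C=C[C:13]12[N:10]=[C:5](O)[C:9]1(N)[NH:3]2` is a bicycle. One ring is four-membered: C13, N10, C5, C9. The other is three-membered: C13, C9, N3. The two rings share C9-C13. The substituents: a vinyl group on C13, a hydroxyl group on C5, an amino group on C9, and a hydrogen on N3. In the reactant drawing N10 and C5 are joined by a double bond. One bond breaks, C9-C13, the shared one. With it gone, the two rings become one five-membered ring running C13, N10, C5, C9, N3, and the product `C=C[c:13]1[n:10][c:5](O)[c:9](N)[nH:3]1` is an imidazole. Inside the new ring C5-C9 gains double-bond character, and C13-N10 gains double-bond character, while C5-N10 loses double-bond character. All four substituents are still where they were. Nothing leaves and no bond forms in the drawing.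

Side by side, read off the drawings. Alike: each starts from one nitrogen-containing ring compound, each only cuts ring bonds, and in each the hydrogens stay on the atoms that held them. A five-membered ring turns up in both, but at opposite ends. In the fragmentation it is what is there at the start and gone at the end. In the ring merger it is what is there at the end and was missing at the start. Unalike as well: the heterocycle that fragments bears one hydrogen, the bicycle bears seven, counting the vinyl, hydroxyl and amino groups and the ring nitrogen. The carbon skeletons, the substituents and the number of cuts differ too. In short, the first reaction turns one molecule into two, the second reaction one into one; in neither is a hydrogen among the atoms whose bonds form or break.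

All barriers here stand at ωB97M-V/def2-TZVP on geometries from B3LYP-D3(BJ)/def2-SVP in the gas phase; each barrier is counted from the minimum at the reactant end of the path. Temperature 298.15 K; zero-point and thermal terms from a frequency calculation at B3LYP-D3(BJ)/def2-SVP.

For the first reaction, in kcal/mol: 21.0 in electronic energy, 18.7 with zero-point energy, 19.1 as an enthalpy, 18.2 as a free energy (harmonic, 1 atm), 18.2 as a free energy (low modes after Grimme, 1 M). The barrier of the second reaction, kind by kind, in kcal/mol: 22.7 (electronic energy), 21.3 (with zero-point energy), 21.0 (enthalpy), 21.9 (free energy, harmonic, 1 atm), 21.7 (free energy, low modes after Grimme, 1 M).

From 1 atm to 1 M neither free-energy barrier moves: in each reaction one species becomes one saddle point. Apart from the standard state, the last step moves the first reaction's barrier by about 0.0 and the second's by about -0.1 kcal/mol: the low modes' treatment after Grimme.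

For the ring that splits into two fragments and the bicycle that opens into one ring, adding zero-point energy moves the first reaction's barrier by -2.3 and the second reaction's by -1.4 kcal/mol: the first reaction's step is the lower by 0.9 kcal/mol. The hydrogens stay on their atoms in both drawings, and above 2,500 cm-1 the first reaction has one mode in the reactant and one at the saddle point, the second seven and seven; in both the first count equals the number of bonds to hydrogen atoms. Sorted by mode for the fragmentation and the ring merger, the modes above 2,500 cm-1 move the first reaction's barrier by -0.1 and the second's by 0.0 kcal/mol, about the same; all other modes together move them by -2.2 and -1.4 kcal/mol. Set beside other computed pairs of a fragmentation with a one-to-one rearrangement, the zero-point step is the lower for the reaction whose molecule ends as more, as in 62 of 100 pairs of this kind.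

Placed among fragmentations of its own kind, the first reaction's zero-point step, -2.3 kcal/mol, lies between the first and the last tenth of the 103 reactions in which one molecule ends as more, with no hydrogen among the atoms whose bonds form or break, whose changing bonds close a ring of five: median -3.6, first and last tenth -4.9 and -2.1 kcal/mol. For the rearrangements, among the 6,539 reactions in which one molecule stays one the zero-point step has a median of -2.2 and its first and last tenth at -3.8 and -0.9 kcal/mol: the second reaction's, -1.4 kcal/mol, lies between these two tenths.

Back to the opening question for the fragmentation and the ring merger: in electronic energy the second reaction's barrier is the higher by 1.7 kcal/mol, in free energy (low modes after Grimme, 1 M) by 3.5 kcal/mol: the gap has grown by 1.8 kcal/mol.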